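`CCOC(=O)[C:3]#[N+:8][S-:2].C[C:4](C)=[CH:6]CC#N`

Which bonds does this step make and lose, between which atoms, and what stands at each reacting atom?

On the left, an ethyl ester group sits on C3 of `CCOC(=O)[C:3]#[N+:8][S-:2]`, where C3 is triple-bonded to N8, N8 bears a positive formal charge and the terminal S2 a negative one. The other reactant, `C[C:4](C)=[CH:6]CC#N`, has a double bond between C4 and C6; C4 bears two methyl groups, and C6 bears one hydrogen and a cyanomethyl group. The right side holds one molecule, `CCOC(=O)[C:3]1=[N:8][S:2][C:4](C)(C)[C@H:6]1CC#N`. The step drawn here, read from left to right, is a 1,3-dipolar cycloaddition of a nitrile sulfide to an alkene.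

Two bonds form. C3-C6 is a new bond, between the carbon that bears the ester group and the carbon that bears the cyanomethyl group. S2-C4 is a new bond, between the sulfur and the carbon with the two methyl groups. The product's ring is five-membered, and its atoms run C3, N8, S2, C4, C6. No atom leaves its partner, and what is gone is bond order alone. C6-C4 drops to a single bond. C3-N8, drawn triple on the left, is drawn double on the right. Both formal charges are gone, and the sulfur, terminal on the left, has N8 and C4 as neighbours on the right. C6 now carries four different substituents, namely hydrogen, the cyanomethyl group, C3 and C4, and the drawing gives it as a stereocentre of one defined configuration. C4 carries its two identical methyl groups and is no stereocentre.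

Only the level of the energy changes: the geometries are those of B3LYP-D3(BJ)/def2-SVP; all energies are electronic energies in the gas phase; reaction energies are differences between the separate, relaxed molecules of the two sides. From B3LYP-D3(BJ)/def2-SVP to ωB97M-V/def2-TZVP this step's reaction energy goes from -49.1 kcal/mol to -57.2 kcal/mol: the reaction energy shifts by -8.1 kcal/mol. Among the 792 steps counted for this class, the shift has its median at -7.6 kcal/mol; -9.4 kcal/mol to -6.3 kcal/mol holds eight of ten; this step is among those counted and lies inside that span. Given a further step of the class, take 7.6 kcal/mol off its reaction energy at B3LYP-D3(BJ)/def2-SVP to estimate the one at ωB97M-V/def2-TZVP, with a margin of 1.8 kcal/mol, as far as that span reaches from the median; the margin tells how well the one level can stand in for the other in this class, not how accurate either is. Applied to this step, the rule turns -49.1 kcal/mol into -56.7 kcal/mol (less 7.6 kcal/mol); the calculation at ωB97M-V/def2-TZVP has -57.2 kcal/mol; 0.5 kcal/mol apart, inside the margin.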